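`[BH3-:1][NH3+:7].C[C:4](c1ccoc1)=[O:9]`

Boron B1 and nitrogen N7 are bonded to each other and carry nothing but hydrogens, three apiece. Carbon C4 carries a methyl group and a furan ring, linked through a ring carbon that is not next to the ring oxygen, and it is double-bonded to oxygen O9. The reaction as drawn is `[BH3-:1][NH3+:7].C[C:4](c1ccoc1)=[O:9]>>[BH2:1][NH2:7].C[C@H:4](c1ccoc1)[OH:9]`. The step drawn here, read from left to right, is a transfer of two hydrogens from an amine borane to a carbonyl group.

The amine borane `[BH3-:1][NH3+:7]` has a formal minus charge on B1 and a formal plus charge on N7. Of its six hydrogens, two take part: H1 sits on B1 and H7 sits on N7. The ketone `C[C:4](=[O:9])c1ccoc1` has no formal charge, and its oxygen O9 is bonded to C4 and to no other atom. The hydrogen on boron goes to the carbonyl carbon, and the hydrogen on nitrogen goes to the carbonyl oxygen. Two bonds break: B1-H1 and H7-N7. Two bonds form: H1-C4 and H7-O9. C4-O9 drops to a single bond. The furan ring and the methyl group take no part in these changes, and the ring has the same five atoms, four carbons and one oxygen, on both sides of the arrow.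

New in the alcohol `C[C@@H:4]([OH:9])c1ccoc1` are the former H1 on C4 and the former H7 on O9. C4 is now a stereocentre, drawn with one handedness. In the other product, `[BH2:1][NH2:7]`, B1 and N7 each bear two hydrogens, and the formal charges are gone.

The geometries come from B3LYP-D3(BJ)/def2-SVP; the barriers, electronic energies in the gas phase, count from the separated molecules. This step's barrier is 9.0 kcal/mol at B3LYP/def2-SVP and 3.7 kcal/mol at B3LYP-D3(BJ)/def2-SVP: it moves by -5.3 kcal/mol. For that change the class's median is -5.6 kcal/mol over 41 steps computed alike; eight of ten lie between -6.4 kcal/mol and -4.8 kcal/mol; this step lies inside that span. For a next step of this class computed alike: add the class's median to the barrier at B3LYP/def2-SVP and allow for 0.8 kcal/mol: in eight of ten or more of these steps the sum lay that near the barrier at B3LYP-D3(BJ)/def2-SVP. For this step the sum is 3.4 kcal/mol and the barrier at B3LYP-D3(BJ)/def2-SVP 3.7 kcal/mol: 0.3 kcal/mol apart, within the allowance; with nothing added the two barriers lie 5.3 kcal/mol apart; this step is itself among the 41 steps counted.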